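`[Pd:6]([CH2:1][CH2:3]c1c(cc(cc1C)Oc1cccc(-c2sc(C)nn2)c1)C)(<-[P:5](c1ccccc1-c1ccccc1)(C(C)(C)C)C(C)(C)C)[Cl:4]`

Both sides of this step keep P5 and Cl4 on Pd6, and both keep the aryl ring with its two methyl groups, the ether oxygen, the second benzene ring and the methyl-bearing thiadiazole ring. The action is confined to the arm C1-C3 and the atom H3. We write the whole step across the board: `[Pd:6]([CH2:1][CH2:3]c1c(cc(cc1C)Oc1cccc(-c2sc(C)nn2)c1)C)(<-[P:5](c1ccccc1-c1ccccc1)(C(C)(C)C)C(C)(C)C)[Cl:4]>>[PdH:6]<-1(<-[CH:3](=[CH2:1]1)c1c(C)cc(cc1C)Oc1cccc(c1)-c1nnc(s1)C)([Cl:4])<-[P:5](C(C)(C)C)(C(C)(C)C)c1ccccc1-c1ccccc1` The step is a beta-hydride elimination at palladium. Arrows in the drawing mark atoms through which ligands lend electrons to the metal, and arrows from neighbouring carbons stand for one side-on hold. Both energies and geometries were taken from OrbMol v2, a neural network potential. With that convention on the board, we list what Pd6 holds. The ligands of Pd6 at the start include a biphenylyl di-tert-butylphosphine and chloride. At the start H3 and C3 are held by Pd6 in an agostic contact that is not drawn. In the drawing Pd6-H3 forms while C3-H3 breaks; C3 joins Pd6 as part of the bound alkene. At the start C1 stands across Pd6 from P5, at the end the former H3 from Cl4, and no rearranged form was examined.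

The forecaster, who saw the drawing, the kind of step and a note on the starting form and no number, judged the start already well along the path, a beta-agostic alkyl with a stretched C3-H3 bond, and looked for a small barrier. It reasoned that C1 opposite the phosphorus was a poor arrangement for two strong donors, which weakened the metal-alkyl bond and raised the start, while H3 was heading for a comfortable site opposite chloride, a weak partner. It counted the benzylic character of C3-H3 in favour, with the aryl ring conjugating with the forming alkene. Against this it weighed the two ortho methyl groups, which forced the ring to twist as C3 approached the metal and limited that conjugation, and the large phosphine, which crowded the alkene, while it set aside the remote ether and thiadiazole parts. Hydrido alkene complexes of divalent palladium, it recalled, usually sit near the agostic alkyl in energy and often slightly above it, and it committed to a slightly uphill step. It placed the saddle late in hydrogen position, with the metal-hydrogen distance almost that of a hydride and the carbon-hydrogen bond well stretched.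

Now we set that forecast beside the calculation. We read the energies first, then the distances. OrbMol v2 approximates ωB97M-V/def2-TZVPD, and a small network taught at that level on like steps corrected the electronic energies. Electronic energies include no zero-point energy, while a hydrogen moves in this step. Counting starts at the first minimum, in gas-phase electronic energy. The path crosses a saddle point 4.2 kcal/mol above the start. The path started from one starting conformer. The guess for the barrier, 5.0 kcal/mol, proved 0.8 kcal/mol too high. The second minimum sits 2.4 kcal/mol below the first. On end minus start the forecaster named 2.0 kcal/mol, which is 4.4 kcal/mol too high.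

How far does H3 get from C3 by the top? C3-H3 goes from 1.17 Å at the outset to 1.67 Å at the top. On C3-H3 at the saddle point the forecaster offered 1.45 Å, which is 0.22 Å too short. And how much of a metal hydride do we have by then? At the top Pd6-H3 is 1.56 Å, at the finish 1.52 Å. The forecast of 1.60 Å for Pd6-H3 at the saddle came out 0.04 Å too long. Next come the two carbons on Pd6. At the outset Pd6-C3 is 2.41 Å, at the top 2.34 Å, and Pd6-C1 runs from 1.99 Å through 2.10 Å at the top to 2.36 Å. The arm C1-C3 gets its own line on the board. C1-C3 is 1.49 Å at the outset, 1.40 Å at the top and 1.36 Å at the finish. We finish with the two ligands and the angle at H3. Pd6-P5 is 2.43 Å at the outset, 2.37 Å at the top and 2.27 Å at the finish. At the top Pd6-Cl4 is 2.40 Å; it is 2.35 Å at the outset and 2.43 Å at the finish. The angle C3-H3-Pd6 is 93° at the top and 72° at the finish. Last, we mark the edge of what sits on the board. The remaining steps of the cycle were left out.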